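Note to self, start from the drawing, `COC(=O)[N-:5][N+:7](C)=[CH2:9].CO[C:3](C)=[CH2:2]>>COC(=O)[N:5]1[N:7](C)[CH2:9][C@:3](C)(OC)[CH2:2]1`: N5 carries the methoxycarbonyl group, N7 a methyl group, C9 and C2 are methylene ends, and C3 bears a methyl group and a methoxy group. The step drawn here, read from left to right, is a 1,3-dipolar cycloaddition of an azomethine imine to an alkene. The molecule `[CH2:9]=[N+:7](C)[N-:5]C(=O)OC` is the dipole: a chain of three atoms, N5, N7 and C9, with the formal negative charge on N5, the formal positive charge on N7, and a double bond between N7 and C9. Its partner `[CH2:2]=[C:3](C)OC` is an alkene with the double bond between C3 and C2. The product side has one neutral molecule, `COC(=O)[N:5]1[CH2:2][C@@:3](C)(OC)[CH2:9][N:7]1C`, a saturated five-membered ring with its two nitrogens next to each other. Two bonds are new there. C9-C3 forms between the methylene end of the dipole and the alkene carbon that holds the methyl and methoxy groups. N5-C2 forms between the nitrogen with the methoxycarbonyl group and the methylene end of the alkene. C9-N7 drops to a single bond, and C3-C2 drops to a single bond. Both formal charges are gone on the product side, and C3 is drawn as a stereocentre with one definite configuration.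

All energies are electronic energies in the gas phase; reaction energies are differences between the separate, relaxed molecules of the two sides; one set of geometries, optimised at B3LYP-D3(BJ)/def2-SVP, serves both levels. This step's reaction energy is -42.0 kcal/mol at M06-2X/def2-TZVP and -45.0 kcal/mol at ωB97M-V/def2-TZVP, a shift of -3.0 kcal/mol. Over 238 counted steps of this class, the same change of level shifts the reaction energy by -2.9 kcal/mol in the median, by -3.4 kcal/mol to -2.3 kcal/mol in eight of ten; this step is among those counted and lies inside that span. Given a further step of the class, the class's rule gives that step's reaction energy at ωB97M-V/def2-TZVP as the one at M06-2X/def2-TZVP less 2.9 kcal/mol, give or take 0.6 kcal/mol, that span's farthest reach from its median; the margin tells how well the one level can stand in for the other in this class, not how accurate either is. For this step the rule yields -42.0 kcal/mol less 2.9 kcal/mol, that is -44.9 kcal/mol; the calculation at ωB97M-V/def2-TZVP has -45.0 kcal/mol, a gap of 0.1 kcal/mol, inside the margin.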